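`CC(C)(C)O[C:8](=[CH2:7])[CH-:2][N+:6](C)=[CH2:1]`

The drawn reactant carries a tert-butoxy group on C8 and a methyl group on N6. C8 is joined to the methylene end C7 by a double bond, and N6 is joined to the methylene end C1 by a double bond. Between C8 and N6 stands C2, a carbon with one hydrogen and a formal negative charge, while N6 bears the formal positive charge. The chain C1, N6, C2, C8, C7 thus runs through five atoms, with a methylene group at either end. The reaction as drawn is `CC(C)(C)O[C:8](=[CH2:7])[CH-:2][N+:6](C)=[CH2:1]>>CC(C)(C)O[C:8]1=[CH:2][N:6](C)[CH2:1][CH2:7]1`. As drawn, from left to right, this step is a 1,5-electrocyclisation of a C-vinyl azomethine ylide. The product, `C[N:6]1[CH:2]=[C:8](OC(C)(C)C)[CH2:7][CH2:1]1`, is neutral and contains a five-membered ring of one nitrogen and four carbons. The two atoms to be joined are C1 and C7, the ends of the chain, so the ring closes there. In the drawing, the tert-butoxy group stays on C8, the methyl group stays on N6, and C2 stays bonded to N6 and keeps its hydrogen. One new bond is drawn: C1-C7 forms. N6-C1 drops to a single bond, C8-C7 drops to a single bond, and C2-C8 rises to a double bond.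

What follows is electronic energy at B3LYP-D3(BJ)/def2-SVP in the gas phase wherever nothing else is named, with each barrier counted from the minimum at the reactant end of the path. The bond orders are of Wiberg's kind, in the IAO basis. The path runs in one stage. The bond to look at along this path is C1-C7, between the two methylene ends. 1% into the stretch of the path in which the bonds change, the electronic energy at B3LYP-D3(BJ)/def2-SVP in the gas phase stands at 5.9 kcal/mol above the minimum at the reactant end of the path; C1-C7 is 2.87 Å long (bond order 0.20).

Where does the transition state lie? The transition state comes at 37% of the stretch of the path in which the bonds change. How high is it? The calculation gives a 10.1 kcal/mol barrier in electronic energy above the minimum at the reactant end of the path at B3LYP-D3(BJ)/def2-SVP in the gas phase, beside a 9.5 kcal/mol barrier in electronic energy above the minimum at the reactant end of the path at ωB97M-V/def2-TZVP//B3LYP-D3(BJ)/def2-SVP in the gas phase. How far has the bond change come at this saddle point? Judged by how far the bond change has come at the transition state, 31% (under 40% early, over 60% late), the transition state is early; the per cent of the stretch says where it lies on the way, which is another measure. At what point of the stretch is C1-C7 midway through its change? C1-C7 reaches half of its change at 51% of the stretch of the path in which the bonds change.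

The atoms to look at once more are C1 and C7. 96% into the stretch of the path in which the bonds change, the electronic energy at B3LYP-D3(BJ)/def2-SVP in the gas phase stands at 21.9 kcal/mol below the minimum at the reactant end of the path; C1-C7 is 1.71 Å long (bond order 0.95). At 96% of that stretch the path is not yet at its end: the energy there lies 13.3 kcal/mol above the minimum at the product end of the path. The step as drawn has a reaction energy of -35.2 kcal/mol in electronic energy between the minima at the two ends of the path at B3LYP-D3(BJ)/def2-SVP in the gas phase.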